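What can be read off the drawing alone? Partner A is `[CH:9]#[N+:2][CH2-:8]`, which bears N2, C8 and C9, and partner B is `[CH2:7]=[C:5](C)C`, which bears C5 and C7. In partner A the nitrogen N2 stands between two carbon ends: C9 bears one hydrogen, C8 bears two hydrogens and the formal negative charge, and N2 has the formal positive charge. In partner B the carbon C5 bears two methyl groups, and C7 is a methylene end with nothing but hydrogens on it. The whole step is `[CH:9]#[N+:2][CH2-:8].C[C:5](C)=[CH2:7]>>C[C:5]1(C)[CH:9]=[N:2][CH2:8][CH2:7]1`. C9-C5 forms and C8-C7 forms, so a five-membered ring closes. In that ring the drawn double bond lies between the nitrogen and the carbon that has one hydrogen.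

Which of the new bonds would go ahead of the other? The forecaster reasoned that the carbanion end C8 carries the electron density and would reach for the open methylene end C7. It reasoned that C9 has to bond to the carbon with the two methyl groups, which should push that contact outward. The bending of the dipole at nitrogen was expected to keep the C9 end further apart as well. The forecaster concluded that C8-C7 would be the shorter contact at the saddle point and further along in bond order. On the height of the barrier, the forecaster argued that the alkene has no activating group and that the cost of joining two partners into one ring should make up much of the climb.

What has to be known now is the geometry of the saddle point. In the optimised structure, C9-C5 at the transition state, 2.42 Å, and C8-C7, 2.44 Å, are about the same. The blind forecast of 2.55 Å for C9-C5 at the transition state was 0.13 Å too long, which counts as a hit. For the other contact, the forecast of 2.15 Å for C8-C7 was 0.29 Å too short.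

Do lengths alone say how far a bond has come? A second yardstick is needed: bond orders are Wiberg bond orders in the IAO basis and charges are IAO charges, at B3LYP-D3(BJ)/def2-SVP. By that yardstick C9-C5 has covered 24% of the way to its product bond order at the transition state, and C8-C7 has covered 26% of the way to its product bond order. Concerning the sequence, the blind forecast that C8-C7 would be further along than C9-C5 at the transition state does not hold: at the transition state, C8-C7 and C9-C5 are about equally far along. What happens on the rest of the way? Along the path C8-C7 and C9-C5 change together, and the path runs in one stage.

How high is the climb? A convention comes before any value: unless something else is named, an energy here is a free energy (harmonic, 1 atm) at ωB97M-V/def2-TZVP on geometries from B3LYP-D3(BJ)/def2-SVP in the gas phase, and a barrier is counted from the complex of the two partners. The calculation finds a 17.6 kcal/mol barrier in free energy (harmonic, 1 atm) above the complex of the two partners at ωB97M-V/def2-TZVP//B3LYP-D3(BJ)/def2-SVP in the gas phase. How does one functional stand among others? With the same geometries throughout, the barrier in free energy (harmonic, 1 atm) above the complex of the two partners in the gas phase, always with the saddle point and the minima on both sides as optimised at B3LYP-D3(BJ)/def2-SVP, comes to 15.9 kcal/mol at B3LYP-D3(BJ)/def2-SVP, 17.3 kcal/mol at B3LYP/6-31G(d), 17.9 kcal/mol at M06-2X/def2-TZVP, 18.0 kcal/mol at ωB97X-D/def2-SVP and 17.6 kcal/mol at ωB97M-V/def2-TZVP. Where does the step end? The ring lies at a reaction energy in free energy (harmonic, 1 atm) between the minima at the two ends of the path at ωB97M-V/def2-TZVP//B3LYP-D3(BJ)/def2-SVP in the gas phase that comes to -61.0 kcal/mol. As to the height itself, the blind forecast of 17.0 kcal/mol for the barrier in free energy (harmonic, 1 atm) above the complex of the two partners at ωB97M-V/def2-TZVP//B3LYP-D3(BJ)/def2-SVP in the gas phase was 0.6 kcal/mol too low, which counts as a hit.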